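Notes to self on the fluorodiene plus methylcyclopentenone cycloaddition. Start with the bonds. The diene `F[C:1]([CH:5]=[CH2:6])=[CH2:2]` carries fluorine on C1, with C2 and C6 as its two methylene ends. The enone `C[C:3]1=[CH:4]CCC1=O` has its ring double bond between C3, which bears the methyl group and sits next to the carbonyl carbon, and C4, which bears a hydrogen. In the para pairing C6-C3 forms and C2-C4 forms. In the meta pairing the diene is turned round: C6-C4 forms and C2-C3 forms. In both pairings C5-C1 rises to a double bond, while C6-C5, C1-C2 and the enone's own double bond each go to a single bond. The reacting atoms form a ring of six atoms at each transition state.

Each pairing comes in an endo and an exo version, which gives four paths: endo para to `C[C@]12CC=C(F)C[C@H]1CCC2=O`, exo para to `C[C@@]12CC=C(F)C[C@@H]1CCC2=O`, endo meta to `C[C@@]12CC(F)=CC[C@@H]1CCC2=O`, exo meta to `C[C@]12CC(F)=CC[C@H]1CCC2=O`. Within each pairing the endo and exo products are drawn as mirror images, but the hand is arbitrary: each path gives both enantiomers. The full labelled reaction for endo para is `F[C:1]([CH:5]=[CH2:6])=[CH2:2].C[C:3]1=[CH:4]CCC1=O>>C[C@@:3]12C(=O)CC[C@@H:4]1[CH2:2][C:1](F)=[CH:5][CH2:6]2`.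

Questions to keep open. How far have the new bonds come at each saddle point? Do the two new bonds of one path advance evenly? How high is each barrier, and how far apart do the four lie?

Bond progress comes up now, and for the definitions: bond orders are Wiberg bond orders in the IAO basis and charges are IAO charges, at B3LYP-D3(BJ)/def2-SVP. On position along the path, the transition state is early in all four paths. For endo para, on average the two forming bonds stand at 36% of their change in bond order at the transition state of the endo para path, and the same structure has a synchronicity of 0.72 at the transition state of the endo para path. As for its two new bonds, at the transition state of the endo para path, C6-C3 is less advanced than C2-C4. For exo para, on average the two forming bonds stand at 37% of their change in bond order at the transition state of the exo para path, with a synchronicity of 0.78 at the transition state of the exo para path. For endo meta, on average the two forming bonds stand at 36% of their change in bond order at the transition state of the endo meta path, with a synchronicity of 0.73 at the transition state of the endo meta path. Within that structure, at the transition state of the endo meta path, C2-C3 is less advanced than C6-C4. For exo meta, on average the two forming bonds stand at 36% of their change in bond order at the transition state of the exo meta path, with a synchronicity of 0.78 at the transition state of the exo meta path.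

Charges on the enone carbons, path by path, as a check on what the turned-round diene does there. Endo para shows -0.05 e on C3 at the transition state of the endo para path and -0.10 e on C4. Endo meta shows -0.03 e on C3 at the transition state of the endo meta path and -0.11 e on C4.

Now the energies. Convention for everything below: energies are given in electronic energy at ωB97M-V/def2-TZVP//B3LYP-D3(BJ)/def2-SVP in the gas phase, unless something else is named, and a barrier is counted from the separated molecules. Endo para has a barrier on the endo para path of 22.1 kcal/mol in electronic energy above the separated molecules at ωB97M-V/def2-TZVP//B3LYP-D3(BJ)/def2-SVP in the gas phase. Switching only the endo or exo label within the para pairing, going from the endo para path to the exo para path raises the barrier in electronic energy above the separated molecules at ωB97M-V/def2-TZVP//B3LYP-D3(BJ)/def2-SVP in the gas phase by 1.5 kcal/mol, from 22.1 kcal/mol to 23.6 kcal/mol. Between the two exo paths, the barrier in electronic energy above the separated molecules at ωB97M-V/def2-TZVP//B3LYP-D3(BJ)/def2-SVP in the gas phase on the exo para path, 23.6 kcal/mol, and that on the exo meta path, 23.6 kcal/mol, are about the same. Across all four paths the calculation finds a range of 1.5 kcal/mol between the lowest and the highest value of the barrier in electronic energy above the separated molecules at ωB97M-V/def2-TZVP//B3LYP-D3(BJ)/def2-SVP in the gas phase in the series.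

What do the products say? For the reaction energies, in rising order of the reaction energy in electronic energy between the separate, relaxed molecules of the two sides at ωB97M-V/def2-TZVP//B3LYP-D3(BJ)/def2-SVP in the gas phase: the endo para path, -40.2 kcal/mol, and the exo para path, -40.2 kcal/mol, and the endo meta path, -40.0 kcal/mol, and the exo meta path, -40.0 kcal/mol, about the same.

Same barriers at the level of the geometries, for my own comparison: endo para has a barrier on the endo para path of 14.9 kcal/mol in electronic energy above the separated molecules at B3LYP-D3(BJ)/def2-SVP in the gas phase. Endo meta has a barrier on the endo meta path of 15.4 kcal/mol in electronic energy above the separated molecules at B3LYP-D3(BJ)/def2-SVP in the gas phase.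

That leaves the two endo paths side by side: the barrier in electronic energy above the separated molecules at ωB97M-V/def2-TZVP//B3LYP-D3(BJ)/def2-SVP in the gas phase of the endo para path and that of the endo meta path lie 0.5 kcal/mol apart, which counts as about the same. Verdict to remember: the endo para path and the endo meta path lie too close to name a winner.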